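Let us put on the board what the forecaster could see, and what not. It had the two drawn structures, `C[O:8][C:2](=O)N[N:5]=[C:1](N)N` going to `C[O:8][C:1](N)(N)[N:5]1N[C:2]1=O`, the list of bonds that change, and the method. It had no geometry and no energy from the calculation.

We read the drawing ourselves. C2 carries the methoxy oxygen O8, a carbonyl oxygen and a nitrogen that leads on to N5. N5 is doubly bonded to C1, which bears two amino groups. In the product C2-N5 forms and closes a ring of three atoms, two nitrogens and the carbonyl carbon. C2-O8 breaks, C1-O8 forms, and C1-N5 drops to a single bond. The reacting atoms C1, N5, C2 and O8 make up a ring of four at the transition state.

Now the forecast. The forecaster reasoned that expelling the methoxy oxygen from C2 while bending N5 round would cost the conjugation of the ester and of the hydrazone unit. It reasoned that C1 would accept oxygen poorly until its double bond to N5 had weakened, so the oxygen transfer should wait on the ring closure. It therefore expected C2-N5 to be partly made at the saddle point, and it expected C1-O8 to be less advanced yet already bonding. The forecaster judged the product to be costly, so the transition state should look like the product. From the loss of two conjugated systems and the small ring, it expected a very high barrier.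

What does the calculation give? We start with geometry. The saddle point shows lengths of 1.49 Å for C2-N5 and 2.00 Å for C1-O8 and 1.95 Å for C2-O8 at the transition state. For scale, the two new bonds end as C2-N5 measuring 1.37 Å at the product end of the path and C1-O8 measuring 1.43 Å. A word on terms: by bond order is meant the Wiberg bond order in the IAO basis, by charge the IAO charge, at B3LYP-D3(BJ)/def2-SVP. In those terms C2-N5 has made 74% of its change in bond order at the transition state, and C1-O8 has made 32% of its change in bond order. The departing bond is next: C2-O8 has made 69% of its change in bond order. Over the whole set, on average the three forming and breaking bonds stand at 58% of their change in bond order. As for the course of the path, the path has a single stage.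

Then the energies, with the convention stated once: unless something else is named, an energy here is an electronic energy at ωB97M-V/def2-TZVP on geometries from B3LYP-D3(BJ)/def2-SVP in the gas phase, and a barrier is counted from the minimum at the reactant end of the path. The calculation gives a reaction energy of 46.4 kcal/mol in electronic energy between the minima at the two ends of the path at ωB97M-V/def2-TZVP//B3LYP-D3(BJ)/def2-SVP in the gas phase. For the climb it gives a barrier of 82.4 kcal/mol in electronic energy above the minimum at the reactant end of the path at ωB97M-V/def2-TZVP//B3LYP-D3(BJ)/def2-SVP in the gas phase.

We go through the items one at a time. On the ring-closing bond, the blind forecast of 1.70 Å for C2-N5 at the transition state came out 0.21 Å too long. On the bond from oxygen to C1, the forecast of 1.85 Å for C1-O8 came out 0.15 Å too short, which counts as a hit. On the place of the saddle point, the blind forecast that the transition state would be late does not hold: the saddle point is central. On the height, the blind forecast of 58.0 kcal/mol for the barrier in electronic energy above the minimum at the reactant end of the path at ωB97M-V/def2-TZVP//B3LYP-D3(BJ)/def2-SVP in the gas phase came out 24.4 kcal/mol too low.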